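`C[N:8]1[C:9](=[O:5])[C:2](=O)[CH:4]=[C:6]1c1cc(F)cc(F)c1`

Take N8-C9 and C9-C2, and find them in this reaction: `C[N:8]1[C:9](=[O:5])[C:2](=O)[CH:4]=[C:6]1c1cc(F)cc(F)c1>>C/[N:8]=[C:6](\c1cc(F)cc(F)c1)[CH:4]=[C:2]=O.[C-:9]#[O+:5]`. The step drawn here, read from left to right, is a loss of carbon monoxide from a pyrrole-2,3-dione to an imidoylketene.

What do you have on the left? One molecule, built on a five-membered ring with two carbonyl groups on neighbouring ring carbons. C9 carries O5 as its carbonyl oxygen, and C2 carries the other carbonyl oxygen, which has no label. N8 bears a methyl group, C4 a hydrogen, and C6 a phenyl ring with a fluorine at each of its two meta positions.

And on the right? Two molecules: the open-chain imidoylketene and carbon monoxide. The carbon monoxide is made of C9 and O5, and C9 is the ring atom that was bonded to both N8 and C2.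

Both of those bonds break: N8-C9 is lost and C9-C2 is lost, and the ring is open. Does any new link between atoms appear? None does: every bond on the right joins two atoms that were already bonded on the left.

What changes between those atoms? N8-C6 rises to a double bond: N8 is now an imine nitrogen. C4-C6 drops to a single bond. C2-C4 rises to a double bond; C4, C2 and the oxygen on C2 are now the ketene unit. C9-O5, a double bond on the left, is a triple bond on the right, drawn with a formal negative charge on C9 and a formal positive charge on O5.

Everything here is at B3LYP-D3(BJ)/def2-SVP in the gas phase, the geometries and harmonic frequencies too; both reaction energies are taken between the separate, relaxed molecules of the two sides, the reactant side's energy being taken off the product side's; throughout this class one molecule becomes two; each species counts as an ideal gas at 1 atm, 298.15 K. For this step the calculation gives a reaction energy of 40.8 kcal/mol in electronic energy and of 23.9 kcal/mol in free energy: its correction is -16.9 kcal/mol. -13.4 kcal/mol is the entropy term by itself: splitting one molecule into two trades vibration for translation and rotation; zero-point energy and thermal enthalpy make up the other -3.5 kcal/mol of the correction. Taking every class together, over 8,144 computed steps in which one molecule becomes two, none larger than 24 non-hydrogen atoms, around a median of -15.1 kcal/mol, four in five of the corrections lie from -17.1 kcal/mol to -13.3 kcal/mol; so a step of no known class is estimated by its electronic reaction energy less 15.1 kcal/mol, with 2.0 kcal/mol as the margin. The margin is too narrow for some kinds of splitting, though, which take off about 18 kcal/mol. Among 226 counted steps of this class the median correction is -16.5 kcal/mol; -17.0 kcal/mol to -15.8 kcal/mol holds four in five; this step lies inside that range. On a further step of the class the estimate of the reaction energy in free energy is its electronic reaction energy less 16.5 kcal/mol, give or take 0.7 kcal/mol, as far as that range reaches from the median; a margin here is on the correction alone, not on the reaction energy's own accuracy. For this step the count of molecules alone leads to 25.7 kcal/mol, the calculation to 23.9 kcal/mol: a gap of 1.8 kcal/mol, inside the count's margin of 2.0 kcal/mol. By the class's median, 40.8 kcal/mol less 16.5 kcal/mol, the estimate for this step is 24.3 kcal/mol: a gap of 0.4 kcal/mol to the computed 23.9 kcal/mol, inside the class's margin of 0.7 kcal/mol; on this step the class's rule is the closer of the two. This step's electronic reaction energy is better taken from ωB97M-V/def2-TZVP, which on the same geometries gives +29.8 kcal/mol.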